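The nitrone `C/[N+:9]([O-:4])=[CH:6]/c1ccc(Cl)cc1` has a chlorophenyl ring and a hydrogen on its carbon C6, a methyl group on N9, and the oxygen O4 bound to N9. C6 and O4 are the two ends of the three-atom unit C6, N9, O4. The alkyne `c1coc([C:2]#[CH:5])c1` has a furan ring on C2 and a hydrogen on the terminal carbon C5, and C2 and C5 share the triple bond. Each end of the nitrone unit can meet either alkyne carbon, and two orientations result.

On the substituted carbon at carbon path, `C/[N+:9]([O-:4])=[CH:6]/c1ccc(Cl)cc1.c1coc([C:2]#[CH:5])c1>>C[N:9]1[O:4][CH:5]=[C:2](c2ccco2)[C@@H:6]1c1ccc(Cl)cc1`, C6-C2 and O4-C5 form. The product `C[N:9]1[O:4][CH:5]=[C:2](c2ccco2)[C@@H:6]1c1ccc(Cl)cc1` carries the furan ring on C2, the ring neighbour of C6, and C5 with its hydrogen stands beside O4. On the substituted carbon at oxygen path, `C/[N+:9]([O-:4])=[CH:6]/c1ccc(Cl)cc1.c1coc([C:2]#[CH:5])c1>>C[N:9]1[O:4][C:2](c2ccco2)=[CH:5][C@H:6]1c1ccc(Cl)cc1`, C6-C5 and O4-C2 form. Its product `C[N:9]1[O:4][C:2](c2ccco2)=[CH:5][C@H:6]1c1ccc(Cl)cc1` carries the furan ring on C2 beside O4, and C5 with its hydrogen stands next to C6. Each drawn product is a ring of five atoms: N9, O4 and C6 with the two alkyne carbons. On either path C6-N9 drops to a single bond, and the triple bond C2-C5 becomes a double bond.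

From these structures the forecaster reasoned that the furan ring would build up the frontier-orbital coefficient at C5. It reasoned that C5 would be the natural partner for C6 and that O4 would then go to C2. The forecaster argued that conjugation with the furan ring should help the bond forming at C2. The forecaster thought that the rival orientation would place the chlorophenyl and furan rings on adjacent carbons and would raise its barrier. The forecaster expected that the substituted carbon at oxygen path would have the lower barrier, and it guessed a gap between the two barriers.

For the energies that now enter, energies are given in electronic energy at ωB97M-V/def2-TZVP//B3LYP-D3(BJ)/def2-SVP in the gas phase and a barrier is counted from the separated molecules, unless something else is named. The blind forecast that the substituted carbon at oxygen path would have the lower barrier does not hold: the barrier in electronic energy above the separated molecules at ωB97M-V/def2-TZVP//B3LYP-D3(BJ)/def2-SVP in the gas phase on the substituted carbon at oxygen path, 15.2 kcal/mol, is higher than that on the substituted carbon at carbon path, 12.2 kcal/mol. On the size of the gap, the blind forecast of 2.0 kcal/mol for the gap by which the substituted carbon at oxygen path would lie below the other, both barriers taken in electronic energy above the separated molecules at ωB97M-V/def2-TZVP//B3LYP-D3(BJ)/def2-SVP in the gas phase, came out 5.0 kcal/mol too large.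

Now the geometry of the two saddle points. At each transition state the reacting atoms form a ring of five atoms. For the progress of the bonds, the bond orders are of Wiberg's kind, in the IAO basis, at B3LYP-D3(BJ)/def2-SVP. The optimised saddle point of the one orientation shows C6-C2 at 2.27 Å and O4-C5 at 1.98 Å at the transition state of the substituted carbon at carbon path. C6-C2 has made 30% of its change in bond order, and O4-C5 has made 36% of its change in bond order. The saddle point of the other orientation has C6-C5 at 2.12 Å and O4-C2 at 2.19 Å at the transition state of the substituted carbon at oxygen path. C6-C5 has made 38% of its change in bond order, and O4-C2 has made 26% of its change in bond order. The transition state is early in both paths.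

In the calculation, the barrier in electronic energy above the separated molecules at ωB97M-V/def2-TZVP//B3LYP-D3(BJ)/def2-SVP in the gas phase of the substituted carbon at oxygen path lies 3.0 kcal/mol above that of the substituted carbon at carbon path. The substituted carbon at carbon path is favoured over the substituted carbon at oxygen path, of the paths computed. On the product side, the reaction energy in electronic energy between the separate, relaxed molecules of the two sides at ωB97M-V/def2-TZVP//B3LYP-D3(BJ)/def2-SVP in the gas phase on the substituted carbon at carbon path, -49.4 kcal/mol, is lower than that on the substituted carbon at oxygen path, -48.3 kcal/mol. For the geometry level itself, the barrier in electronic energy above the separated molecules at B3LYP-D3(BJ)/def2-SVP in the gas phase on the substituted carbon at carbon path, 7.8 kcal/mol, is lower than that on the substituted carbon at oxygen path, 11.0 kcal/mol.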